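`C[C@H:7]([C:9](C(F)(F)F)=[O:4])[Si:2](C)(C)C>>C/[CH:7]=[C:9](\C(F)(F)F)[O:4][Si:2](C)(C)C`

`CC(=O)[C:9](=[O:4])[C@@H:7](C)[Si:2](C)(C)C>>CC(=O)/[C:9]([O:4][Si:2](C)(C)C)=[CH:7]\C`

The two reactions shown share their class: either one, taken from left to right as drawn, is a 1,3-shift of a silyl group from carbon to oxygen.

Same in both: a trimethylsilyl group, with Si2 as its silicon, is bonded on the left-hand side to C7, which also carries a methyl group and a hydrogen. C7 is bonded to the carbonyl carbon C9, and O4 is the oxygen of that carbonyl. So the left-hand side of the trifluoromethyl member and of the acetyl member is a ketone with silicon on the carbon next to the carbonyl. The right-hand side is a silyl ether of an enol, with Si2 on O4 and an alkene between C7 and C9.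

The bond changes are identical for the two members. The Si2-O4 bond forms and the Si2-C7 bond breaks; C7-C9 rises to a double bond, and C9-O4 drops to a single bond.

The one changed group is the substituent on C9: a trifluoromethyl group in the trifluoromethyl member, an acetyl group in the acetyl member. The acetyl member therefore has a second carbonyl group on its left-hand side, directly bonded to C9, and that carbonyl is still present on its right-hand side. On both sides, the changed group stands directly on C9, an atom whose bonds change: on the carbonyl carbon at the left, on the alkene carbon at the right.

Neither the kind of energy nor the medium changes: each number is an electronic reaction energy in the gas phase; the same structures, those optimised at B3LYP-D3(BJ)/def2-SVP, are used at both levels; lower means more negative or less positive, and a lower member is named only where the two differ by more than 1.0 kcal/mol; both reaction energies are defined alike: the difference between the reactant and the product, each at its lowest located minimum, with the left-hand side subtracted.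

At B3LYP-D3(BJ)/def2-SVP, -11.6 kcal/mol is computed as the reaction energy of the trifluoromethyl member, -10.6 kcal/mol as that of the acetyl member: too close to call, the difference being 1.0 kcal/mol.

The trifluoromethyl member has a reaction energy of -12.8 kcal/mol at ωB97M-V/def2-TZVP, the acetyl member one of -11.1 kcal/mol; the two differ by 1.7 kcal/mol, with the trifluoromethyl member the lower.

Run the acetyl member's reaction forwards and the trifluoromethyl member's backwards, on paper: the energy of that exchange is the acetyl member's reaction energy less the trifluoromethyl member's.

On going from B3LYP-D3(BJ)/def2-SVP to ωB97M-V/def2-TZVP the reaction energy of the trifluoromethyl member shifts by -1.2 kcal/mol, the one of the acetyl member by -0.5 kcal/mol: the difference goes from +1.0 kcal/mol to +1.7 kcal/mol, a change of 0.7 kcal/mol.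

From 185 reactions of this class 196 pairs were formed and counted: one reaction energy shifts by 1.6 kcal/mol and a pair's difference by 0.6 kcal/mol (median sizes); in eight pairs out of ten the difference changes by 1.2 kcal/mol at most; 145 pairs can be ranked at B3LYP-D3(BJ)/def2-SVP, and at ωB97M-V/def2-TZVP the ranking is unchanged in 129, reversed in none and lost, as too close, in 16; the pairs counted for the class include this pair.

For one more pair from the class, the difference at ωB97M-V/def2-TZVP can be put equal to the one at B3LYP-D3(BJ)/def2-SVP, a rule that is off by 1.2 kcal/mol or less eight times out of ten; in 129 of the 145 ranked pairs the lower member stays the same; one reaction energy alone shifts by 1.6 kcal/mol in the median, at least double the 0.6 kcal/mol of a difference; the 1.2 kcal/mol reflects how the differences scatter, not how accurate either level is.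

In this pair the difference changes by 0.7 kcal/mol, within the rule's 1.2 kcal/mol; the call is too close at B3LYP-D3(BJ)/def2-SVP; at ωB97M-V/def2-TZVP the lower reaction energy belongs to the trifluoromethyl member.

How often such an estimate holds was counted on some computed cases of the class; for further cases it may hold less often.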